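Notes for later, one elimination step. The forecaster could see the structures, the bonds that change, the level, the medium and what was asked. It could see no energy, no distance and no bond order from the calculation.

The step as drawn: `CS[C:9](=[S:3])[O:4][C:2]1([CH:5](C)C)CCC1>>CS[C:9]([SH:3])=[O:4].C[C:5](C)=[C:2]1CCC1`

The step drawn here, read from left to right, is a Chugaev elimination.

Reading the left side: C2 belongs to a four-membered carbon ring and carries O4 and C5. C5 is the central carbon of an isopropyl group, and H5 is bonded to it. O4 links C2 to C9, and C9 carries the double-bonded S3 and the sulfur of a methylthio group. Reading across to the right side: H5-S3 forms, H5-C5 breaks and C2-O4 breaks. C5-C2 rises to a double bond, O4-C9 rises to a double bond, and C9-S3 drops to a single bond. Walking around S3, C9, O4, C2, C5 and H5 gives a ring of six reacting atoms at the transition state.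

The forecaster pictured S3 reaching over to take H5 from C5 with C2-O4 letting go. It reasoned that the departing oxygen should leave positive character on the tertiary carbon C2. The forecaster expected C2-O4 to be clearly stretched at the transition state. It reasoned that S3 should be a soft, large acceptor of H5. The forecaster expected H5-S3 to stand beyond its final length at the transition state. It concluded that bond breaking and bond making would be balanced, with a central transition state. The forecaster reasoned that the alkyl substitution should pull the barrier down, and it expected the four-membered ring to do no harm to the new exocyclic double bond.

Now the calculation. Unless the sentence names something else, read every energy as electronic energy at B3LYP-D3(BJ)/def2-TZVP on geometries from B3LYP-D3(BJ)/def2-SVP in the gas phase and every barrier as measured from the reactant at its lowest located minimum. The saddle point between the two sides has a single imaginary frequency of 205i cm-1. For the height of the climb, the calculation gives a barrier that comes to 28.7 kcal/mol above the reactant at its lowest located minimum, in electronic energy at B3LYP-D3(BJ)/def2-TZVP//B3LYP-D3(BJ)/def2-SVP in the gas phase. The blind forecast of 32.0 kcal/mol for the barrier in electronic energy above the reactant at its lowest located minimum at B3LYP-D3(BJ)/def2-TZVP//B3LYP-D3(BJ)/def2-SVP in the gas phase came out 3.3 kcal/mol too high. The step as a whole comes with a reaction energy of 7.5 kcal/mol between the separate, relaxed molecules of the two sides, in electronic energy at B3LYP-D3(BJ)/def2-TZVP//B3LYP-D3(BJ)/def2-SVP in the gas phase.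

On to the geometry, starting with the bond to the ring. The optimised path runs from a C2-O4 distance of 1.46 Å at the reactant end of the path to a C2-O4 distance of 2.22 Å at the transition state. The forecast of 2.05 Å for C2-O4 came out 0.17 Å too short.

Then the hydrogen in transit. At the saddle point the structure has an H5-C5 distance of 1.19 Å and an H5-S3 distance of 1.94 Å. The forecast of 1.65 Å for H5-S3 came out 0.29 Å too short. The transfer ends with an H5-S3 distance of 1.35 Å at the product end of the path. The hydrogen and the oxygen are related by an angle H5-C5-C2-O4 of -8° at the transition state.

How do these stretches divide up in the motion across the saddle? C2-O4 makes up 72% of the stretching of the three forming and breaking bonds in the imaginary mode, and H5-S3 makes up 20% of the stretching of the three forming and breaking bonds in the imaginary mode.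

Bond orders now. Charges are IAO charges and bond orders are Wiberg bond orders in the IAO basis, at B3LYP-D3(BJ)/def2-SVP. The saddle point carries C2-O4 with a bond order of 0.21 at the transition state, H5-C5 with a bond order of 0.65 and H5-S3 with a bond order of 0.23. The heavy-atom part of the ring has C5-C2 with a bond order of 1.22, O4-C9 with a bond order of 1.53 and C9-S3 with a bond order of 1.32.

As for the sequence, the path runs in one stage, and along the path C2-O4 changes before H5-S3. Also, along the path H5-C5 and H5-S3 change together.

How far has each bond come? C2-O4 has made 75% of its change in bond order at the transition state, while H5-C5 has made 29% of its change in bond order and H5-S3 has made 23% of its change in bond order. Bond breaking, chiefly of C2-O4, thus runs ahead of bond making, against the forecast that the two would be balanced. The three forming and breaking bonds have made 42% of their change in bond order on average. The blind forecast that the transition state would be central holds: the transition state is central. With the geometries unchanged, a better level, ωB97M-V/def2-TZVP, gives this step a barrier of 36.8 kcal/mol and a reaction energy of +12.6 kcal/mol.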